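Note to self, for when this comes up again. Start with the substituents. The alkene `c1cncc([C:2]2=[CH:6]CCC2)c1` has its double bond inside a five-membered carbon ring; C2 carries a pyridine ring, joined through a ring carbon next to the ring's carbon-hydrogen neighbours, and C6 carries one hydrogen. The nitrile sulfide `[CH:8]#[N+:4][S-:3]` is a short chain of three heavy atoms: C8 with one hydrogen at one end, N4 in the middle with the formal plus charge, and S3 at the other end with the formal minus charge.

The whole step as drawn: `[CH:8]#[N+:4][S-:3].c1cncc([C:2]2=[CH:6]CCC2)c1>>c1cncc([C@:2]23CCC[C@H:6]2[S:3][N:4]=[CH:8]3)c1`

The step drawn here, read from left to right, is a 1,3-dipolar cycloaddition of a nitrile sulfide to an alkene.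

Reading off the drawing, two bonds form, C8-C2 and S3-C6. C2-C6 drops to a single bond, and C8-N4 is drawn triple on the left and double on the right. The product has a new five-membered ring of C2, C8, N4, S3 and C6, fused to the carbon ring.

The saddle point and the minima on both sides were optimised at B3LYP-D3(BJ)/def2-SVP in the gas phase, and every other level here is a single point on those structures. Two questions to keep apart. How high is the barrier at each level? And how far does each of those numbers lie from the one at the geometry's own level?

For these notes, energies are given in electronic energy at B3LYP-D3(BJ)/def2-SVP in the gas phase, unless something else is named, and a barrier is counted from the separated molecules. The geometry's own level gives a barrier of 3.0 kcal/mol in electronic energy above the separated molecules at B3LYP-D3(BJ)/def2-SVP in the gas phase.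

Now the single points. The first of them comes out with a barrier of 13.2 kcal/mol in electronic energy above the separated molecules at B3LYP/6-31G(d)//B3LYP-D3(BJ)/def2-SVP in the gas phase. The next level keeps that basis set under another functional, and the calculation has a barrier of 7.0 kcal/mol in electronic energy above the separated molecules at M06-2X/6-31G(d)//B3LYP-D3(BJ)/def2-SVP in the gas phase. That same functional with a different basis set yields a barrier of 8.9 kcal/mol in electronic energy above the separated molecules at M06-2X/def2-TZVP//B3LYP-D3(BJ)/def2-SVP in the gas phase. Two levels remain, and the first of these brings a barrier of 4.4 kcal/mol in electronic energy above the separated molecules at PBE0-D3(BJ)/def2-TZVP//B3LYP-D3(BJ)/def2-SVP in the gas phase. The last one brings a barrier of 7.9 kcal/mol in electronic energy above the separated molecules at ωB97X-D/6-311+G(d,p)//B3LYP-D3(BJ)/def2-SVP in the gas phase.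

Now the reaction energies, in the same order. The geometry's own level gives a -43.9 kcal/mol reaction energy in electronic energy between the separate, relaxed molecules of the two sides at B3LYP-D3(BJ)/def2-SVP in the gas phase. The first two single points come to a -35.0 kcal/mol reaction energy in electronic energy between the separate, relaxed molecules of the two sides at B3LYP/6-31G(d)//B3LYP-D3(BJ)/def2-SVP in the gas phase and a -49.3 kcal/mol reaction energy in electronic energy between the separate, relaxed molecules of the two sides at M06-2X/6-31G(d)//B3LYP-D3(BJ)/def2-SVP in the gas phase. The third stands at a -45.8 kcal/mol reaction energy in electronic energy between the separate, relaxed molecules of the two sides at M06-2X/def2-TZVP//B3LYP-D3(BJ)/def2-SVP in the gas phase. The remaining two give a -51.3 kcal/mol reaction energy in electronic energy between the separate, relaxed molecules of the two sides at PBE0-D3(BJ)/def2-TZVP//B3LYP-D3(BJ)/def2-SVP in the gas phase and a -49.3 kcal/mol reaction energy in electronic energy between the separate, relaxed molecules of the two sides at ωB97X-D/6-311+G(d,p)//B3LYP-D3(BJ)/def2-SVP in the gas phase.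

Back to the barrier for the second question, each level set against the geometry's own, same order again. Starting from the top of the list, in electronic energy in the gas phase, the change from B3LYP-D3(BJ)/def2-SVP to B3LYP/6-31G(d)//B3LYP-D3(BJ)/def2-SVP raises the barrier, counted from the separated molecules, by 10.2 kcal/mol. For the next entry, in electronic energy in the gas phase, the change from B3LYP-D3(BJ)/def2-SVP to M06-2X/6-31G(d)//B3LYP-D3(BJ)/def2-SVP raises the barrier, counted from the separated molecules, by 4.1 kcal/mol. With the other basis set, in electronic energy in the gas phase, the change from B3LYP-D3(BJ)/def2-SVP to M06-2X/def2-TZVP//B3LYP-D3(BJ)/def2-SVP raises the barrier, counted from the separated molecules, by 6.0 kcal/mol. One entry further on, in electronic energy in the gas phase, the change from B3LYP-D3(BJ)/def2-SVP to PBE0-D3(BJ)/def2-TZVP//B3LYP-D3(BJ)/def2-SVP raises the barrier, counted from the separated molecules, by 1.5 kcal/mol. Finally, in electronic energy in the gas phase, the change from B3LYP-D3(BJ)/def2-SVP to ωB97X-D/6-311+G(d,p)//B3LYP-D3(BJ)/def2-SVP raises the barrier, counted from the separated molecules, by 5.0 kcal/mol.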